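How close can somebody come to the barrier and the transition state of this step with nothing but the drawn structures?

Let us begin with what the forecaster could see, and what not. It had the drawn structures, the bonds that change, the level and the medium. It had no number of the calculation: no energy, no length, no charge. Here is the reaction it had in front of it: `C/[N+:5]([CH2-:3])=[CH:7]/c1ccc([N+](=O)[O-])cc1.C[C:8]#[CH:6]>>C[N:5]1[CH2:3][CH:6]=[C:8](C)[C@H:7]1c1ccc([N+](=O)[O-])cc1`.

The step drawn here, read from left to right, is a 1,3-dipolar cycloaddition of an azomethine ylide to an alkyne.

Partner A is `[CH2-:3]/[N+:5](C)=[CH:7]\c1ccc([N+](=O)[O-])cc1`, which bears C3, N5 and C7, and partner B is `[CH:6]#[C:8]C`, which bears C6 and C8.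

Read the drawing slowly with me. In partner A, C3 is a methylene end with a formal negative charge. N5 bears the formal positive charge and a methyl group, and it is doubly bonded to C7, which bears the nitrophenyl ring. In partner B, C6 and C8 share the triple bond; C8 bears a methyl group and C6 a hydrogen. Two bonds form, C3-C6 and C7-C8. The product holds a five-membered ring. In that ring, C6 and C8 are joined by a double bond, and N5-C7 has dropped to a single bond.

Now follow the forecaster's reasoning. The forecaster reasoned that the nitrophenyl group would pull charge toward C7. It expected C3 to stay the more exposed, more carbanion-like end. It judged that partner B would be an unactivated partner and that charge would flow mainly from partner A into the triple bond. It thought C6 should be the better acceptor of the two alkyne carbons, and it expected the methyl group on C8 to stand in the way at the other end. The forecaster expected C3-C6 to be the shorter forming bond at the transition state. It expected the aryl group on C7 and the methyl group on C8 to push C7-C8 further out.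

On the height of the climb, two pulls were weighed. The forecaster reasoned that a highly reactive dipole would ease the climb. It reasoned that a triple bond without an activating group would add to the climb, and that partly lost conjugation at C7 would add to it too. The forecaster concluded that the transition state would be early because the forming bonds would be long and the triple bond would be only slightly distorted.

Now we can open the calculation and take the items one at a time, beginning with the height of the climb. The level is B3LYP-D3(BJ)/def2-TZVP//B3LYP-D3(BJ)/def2-SVP in the gas phase, the energies are given in electronic energy and a barrier is counted from the separated molecules, unless something else is named. The climb comes out as a 4.2 kcal/mol barrier at B3LYP-D3(BJ)/def2-TZVP//B3LYP-D3(BJ)/def2-SVP in the gas phase, in electronic energy, above the separated molecules. The blind forecast of 11.0 kcal/mol for the barrier in electronic energy above the separated molecules at B3LYP-D3(BJ)/def2-TZVP//B3LYP-D3(BJ)/def2-SVP in the gas phase came out 6.8 kcal/mol too high. For the step as a whole there is a reaction energy of -70.1 kcal/mol at B3LYP-D3(BJ)/def2-TZVP//B3LYP-D3(BJ)/def2-SVP in the gas phase, in electronic energy, between the separate, relaxed molecules of the two sides.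

Next comes the geometry. The path has a single stage, and the saddle point on it carries a single imaginary frequency of 373i cm-1. The optimised structure has C7-C8 at 2.67 Å at the transition state, and the forecast of 2.62 Å for C7-C8 came out 0.05 Å too short, which counts as a hit. On the methylene side it has C3-C6 at 2.25 Å. The forecast of 2.28 Å for C3-C6 came out 0.03 Å too long, which counts as a hit. For scale, the finished ring has C7-C8 at 1.53 Å at the product end of the path and C3-C6 at 1.50 Å.

The last question is where the saddle point lies along the path. The charges are IAO charges and the bond orders are of Wiberg's kind, in the IAO basis, at B3LYP-D3(BJ)/def2-SVP. Start with the forming bonds, which stand with C7-C8 with a bond order of 0.16 at the transition state and C3-C6 with a bond order of 0.30. Of the bonds inside the partners, the computed structure has C8-C6 with a bond order of 2.58 and C3-N5 with a bond order of 1.34. Between the partners, partner A has given up 0.06 e of charge at the transition state, and partner B has taken up 0.06 e of charge at the transition state. C7-C8 makes up 26% of the stretching of the two forming bonds in the imaginary mode, and C3-C6 makes up 74% of the stretching of the two forming bonds in the imaginary mode. The two forming bonds share a synchronicity of 0.73 at the transition state. C7-C8 has made 16% of its change in bond order at the transition state, and C3-C6 has made 28% of its change in bond order. The two forming bonds have made 22% of their change in bond order on average, and the blind forecast that the transition state would be early holds: the saddle point is early. On the same geometries the more reliable ωB97M-V/def2-TZVP gives this step a reaction energy of -83.1 kcal/mol.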